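`Br[C:5](=[CH2:7])[N-:4][N+:2]#[C:9]c1ccccc1`

Bromine sits on C5, next to the methylene end C7, and a phenyl ring sits on C9, at the other end of the chain: `Br[C:5](=[CH2:7])[N-:4][N+:2]#[C:9]c1ccccc1>>Br[C:5]1=[N:4][N:2]=[C:9](c2ccccc2)[CH2:7]1`. The reactant is an open chain with a formal minus on N4 and a formal plus on N2. Along that chain, C7 is doubly bonded to C5, C5 singly to N4, N4 singly to N2, and N2 triply to C9. C9 has no hydrogen and C7 has two. The two ends of the chain meet: C9-C7 forms, and that is the one new bond between atoms that were apart. In the same step N4-C5 rises to a double bond, C5-C7 drops to a single bond, and C9-N2 drops to a double bond. The formal charges on N4 and N2 are gone. The product is a neutral ring of five atoms. In it, C7 is the one ring atom with hydrogens on it. 34 reactions that we have computed ourselves make up a card (a summary in numbers, counted over reactions of one class) of this reaction's class: each is, as drawn, a 1,5-electrocyclisation of an N-vinyl nitrile imine; they all start from an N-vinyl nitrile imine with phenyl on the nitrile carbon and a group on the vinyl carbon that bears nitrogen. Energies are electronic energies at ωB97M-V/def2-TZVP//B3LYP-D3(BJ)/def2-SVP in the gas phase; a barrier counts from the minimum at the reactant end of the path. 13.3 kcal/mol is the card's median barrier, and 11.8 kcal/mol to 14.4 kcal/mol holds eight of ten of its barriers. As an estimate for a member left out, the median of the others has a mean absolute error of 0.8 kcal/mol; for 91% of the members it lies within two kcal/mol. The estimate for this reaction is 13.3 kcal/mol: the median of the members beside it. The barrier that the calculation finds for this reaction is 13.9 kcal/mol. The range of eight in ten of the card's barriers has this one inside it. The estimate missed by 0.6 kcal/mol, too low; that is smaller than the card's mean error of 0.8 kcal/mol. At the saddle point, for C9-C7 the card's middle eight tenths run from 2.39 Å to 2.45 Å, the card's estimate is 2.41 Å, the calculated length 2.42 Å.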